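The forecaster saw the structures, the bonds that change, the level and the medium. It saw no number of the calculation. I start from the same place, with the reaction as drawn: `[H]/N=[C:6](/[O:8]O)[CH:3]=[CH2:5]>>[H]/N=[C:6]1\[CH2:5][CH:3]1[O:8]O`.

I read the left side. C6 carries the imine nitrogen and, through O8, the hydroperoxy group. C6 is also joined to C3, and C3 is double bonded to C5, a methylene end. Now the right side. C6, C5 and C3 make a three-membered ring. The imine stays on C6, and O8 now sits on C3. So the hydroperoxy group moves from C6 to C3. C6-C5 forms, C3-O8 forms and C6-O8 breaks. C3-C5 drops to a single bond. Two bonds form and one breaks.

Now the forecast. The forecaster argued that the product would lose the conjugation between the imine and the vinyl group and would carry a three-membered ring. It concluded that the step should be clearly endothermic. It inferred that the transition state should resemble the product. The forecaster pictured the ring largely closed, with O8 well detached from C6. The forecaster judged that moving a heavy oxygen across the allyl frame while two carbons pyramidalize would weigh on the barrier. The forecaster pictured C6-C5 already fairly short at the saddle point and C6-O8 stretched to a like extent. It concluded that the position along the path would be late.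

I add no guess of mine. I turn to the calculation, and I want the height. Barriers are counted from the minimum at the reactant end of the path; unless something else is named they are given in electronic energy, in the gas phase, at ωB97M-V/def2-TZVP//B3LYP-D3(BJ)/def2-SVP. The climb comes out as an 81.4 kcal/mol barrier in electronic energy above the minimum at the reactant end of the path at ωB97M-V/def2-TZVP//B3LYP-D3(BJ)/def2-SVP in the gas phase. The blind forecast of 48.0 kcal/mol for the barrier in electronic energy above the minimum at the reactant end of the path at ωB97M-V/def2-TZVP//B3LYP-D3(BJ)/def2-SVP in the gas phase lies 33.4 kcal/mol under the calculated value.

I compare the two ends next. The step carries a 25.2 kcal/mol reaction energy in electronic energy between the minima at the two ends of the path at ωB97M-V/def2-TZVP//B3LYP-D3(BJ)/def2-SVP in the gas phase.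

Is there one clear saddle point? The optimised structure has a single imaginary frequency of 489i cm-1. I look at what moves across it. C3-O8 makes up 91% of the stretching of the three forming and breaking bonds in the imaginary mode. C6-C5 makes up 7% of the stretching of the three forming and breaking bonds in the imaginary mode, and C6-O8 makes up 2% of the stretching of the three forming and breaking bonds in the imaginary mode.

Now the geometry, one bond at a time. I begin with the ring closure and find C6-C5 measuring 2.31 Å at the transition state. The forecast of 1.98 Å for C6-C5 is 0.33 Å shorter than the calculated value. The closure finishes with C6-C5 measuring 1.47 Å at the product end of the path.

The breaking bond is next. It starts from C6-O8 measuring 1.37 Å at the reactant end of the path. The saddle point has C6-O8 measuring 2.36 Å at the transition state. The forecast of 2.05 Å for C6-O8 is 0.31 Å shorter than the calculated value.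

One bond remains, the new one at the migrating oxygen. I read C3-O8 measuring 1.79 Å. The path finishes with C3-O8 measuring 1.39 Å at the product end of the path.

I turn to the electrons. Charges are IAO charges and bond orders are Wiberg bond orders in the IAO basis, at B3LYP-D3(BJ)/def2-SVP. I take the atoms one by one. O8 carries a charge of -0.17 e on O8 at the reactant end of the path, and the saddle point gives a charge of -0.37 e on O8 at the transition state. C5 carries a charge of -0.26 e on C5 at the reactant end of the path, and the saddle point gives a charge of -0.42 e on C5 at the transition state. C3 carries a charge of -0.17 e on C3 at the reactant end of the path, and the saddle point gives a charge of -0.03 e on C3 at the transition state.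

Then the bonds. I read a bond order of 0.18 for C6-C5, beside a bond order of 0.41 for C3-O8 and a bond order of 0.14 for C6-O8. The vinyl unit shows a bond order of 1.37 for C3-C5.

Now I ask how far each bond has come. C6-O8 has made 89% of its change in bond order. C3-O8 has made 41% of its change in bond order, and C6-C5 has made 17% of its change in bond order. The three forming and breaking bonds have made 49% of their change in bond order on average, with a synchronicity of 0.59 at the transition state. The path runs in one stage. On the sequence, along the path C6-O8 changes before C6-C5, and along the path C3-O8 lags behind C6-O8.

That leaves the position of the saddle point on the path. The blind forecast that the transition state would be late does not hold: the saddle point is central.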